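`Fc1ccc([C:7]#[N+:3][O-:1])cc1.CCO[C:9]#[CH:5]>>CCO[c:9]1[o:1][n:3][c:7](-c2ccc(F)cc2)[cH:5]1`

`Fc1ccc([C:7]#[N+:3][O-:1])cc1.FC(F)(F)[C:9]#[CH:5]>>Fc1ccc(-[c:7]2[n:3][o:1][c:9](C(F)(F)F)[cH:5]2)cc1`

One class holds both reactions shown: taken from left to right as drawn, either one is a 1,3-dipolar cycloaddition of a nitrile oxide to an alkyne.

The ethoxy member and the trifluoromethyl member use the same nitrile oxide, and both carry the same fluorophenyl ring on C7 from start to finish. On the left-hand side of each reaction stand two molecules. One is that nitrile oxide, a chain of C7, N3 and O1 with a triple bond between C7 and N3, a positive charge on N3 and a negative charge on O1. The other is a terminal alkyne, with hydrogen on C5 and a triple bond from C5 to C9. On the right-hand side stands one molecule with no formal charges, and its five-membered ring holds O1, N3, C7, C5 and C9. This side has two new bonds, C7-C5 and O1-C9. The triple bonds C7-N3 and C5-C9 are gone, and each of these atom pairs stays joined as a bond of the ring.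

The one group that changes sits on C9. In the ethoxy member it is an ethoxy group, joined to C9 through its oxygen; in the trifluoromethyl member it is a trifluoromethyl group, joined to C9 through its carbon. On both sides of each reaction the group stands directly on C9, an atom whose bonds change. On the right-hand side, C9 is the ring atom bonded to O1. The other new bond, C7-C5, has C5, the neighbour of C9, as one end.

Right-hand side less left-hand side, taken between the separate, relaxed molecules of the two sides: that is either member's reaction energy; what is compared throughout is the reaction energy at B3LYP-D3(BJ)/def2-SVP in the gas phase; the four numbers rest on the structures optimised at B3LYP-D3(BJ)/def2-SVP, on which the harmonic frequencies are computed at the same level; lower means more negative or less positive, and a lower member is named only where the two differ by more than 1.0 kcal/mol; zero-point correction means adding, for each molecule, the energy that its harmonic vibrations keep at absolute zero.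

The reaction energies in electronic energy are -90.4 kcal/mol (the ethoxy member) and -83.4 kcal/mol (the trifluoromethyl member): a difference of 7.0 kcal/mol, and the ethoxy member lies lower.

In the zero-point-corrected energy the reaction energy of the ethoxy member is -85.7 kcal/mol and that of the trifluoromethyl member -78.9 kcal/mol; the two differ by 6.8 kcal/mol, with the ethoxy member the lower.

Run the trifluoromethyl member's reaction forwards and the ethoxy member's backwards, on paper: the energy of that exchange is the trifluoromethyl member's reaction energy less the ethoxy member's.

Between electronic energy and the zero-point-corrected energy the shifts in reaction energy are +4.7 kcal/mol for the ethoxy member, +4.5 kcal/mol for the trifluoromethyl member; that takes the difference from +7.0 kcal/mol to +6.8 kcal/mol: a change of 0.2 kcal/mol.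

For 101 pairs from 82 reactions of the class, by size, reaction energies shift by 5.0 kcal/mol in the median and differences change by 0.2 kcal/mol; eight in ten differences change by no more than 0.4 kcal/mol; 61 pairs can be ranked in electronic energy, and in the zero-point-corrected energy the ranking is unchanged in 58, reversed in none and lost, as too close, in 3; that count includes this pair.

Given a further pair from this class, take the difference as it stands in electronic energy and use that value in the zero-point-corrected energy: eight pairs out of ten stay within 0.4 kcal/mol; in 58 of the 61 ranked pairs the lower member stays the same; for a single reaction energy the median shift is 5.0 kcal/mol, two times the difference's 0.2 kcal/mol or more; the accuracy of the harmonic treatment is not what these counts test.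

This pair: a change of 0.2 kcal/mol in the difference, within the 0.4 kcal/mol that covers eight pairs in ten; and the ethoxy member keeps the lower reaction energy from electronic energy to the zero-point-corrected energy.

How often such an estimate holds was counted on some computed cases of the class; for further cases it may hold less often.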